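Two bonds have to break in `N#CC[C@H:5]1[CH2:2][N:9]1[N:6]=O>>N#CC[CH:5]=[CH2:2].O=[N+:6]=[N-:9]`: C5-N9 and C2-N9. The step drawn here, read from left to right, is a cheletropic loss of nitrous oxide from an N-nitrosoaziridine. The reactant holds a three-membered ring of C5, C2 and N9. C5 carries the cyanomethyl group, C2 is a methylene end, and N9 bears the nitroso group through N6. The two carbons attached to N9 thus differ: one bears a substituent, the other only hydrogens. No bond forms between atoms that were previously apart. In the products, C5-C2 rises to a double bond in the alkene, and N9-N6 rises to a double bond in the departing triatomic fragment. Do the two ring bonds stretch evenly, or does one give way ahead of the other? Is there an intermediate on the way, with one ring bond gone and the other intact? The path runs in one stage. The optimised reactant has C5-N9 at 1.44 Å at the reactant end of the path and C2-N9 at 1.45 Å. The saddle point shows C5-N9 at 1.67 Å and C2-N9 at 2.03 Å at the transition state. Progress along each bond needs a measure: here, charges are IAO charges and bond orders are Wiberg bond orders in the IAO basis, at B3LYP-D3(BJ)/def2-SVP. At the saddle point, the bond order of C2-N9 at the transition state, 0.42, is smaller than that of C5-N9, 0.64. C5-N9 has covered 33% of the way to its product bond order at the transition state, while C2-N9 has covered 56% of the way to its product bond order. As for the sequence, along the path C5-N9 lags behind C2-N9. For the two bonds that end up double, the same structure has C5-C2 with a bond order of 1.27 at the transition state and N9-N6 with a bond order of 1.57. Where does this structure lie between the two ends? On average the two breaking bonds stand at 44% of their change in bond order, and this is a central transition state. The remaining questions concern energy, and what follows is electronic energy at PBE0-D3(BJ)/def2-SVP on geometries from B3LYP-D3(BJ)/def2-SVP in the gas phase wherever nothing else is named, with each barrier counted from the minimum at the reactant end of the path. How high is the saddle point? The calculation gives a 31.3 kcal/mol barrier in electronic energy above the minimum at the reactant end of the path at PBE0-D3(BJ)/def2-SVP//B3LYP-D3(BJ)/def2-SVP in the gas phase. Where does the step end? The two products close it with a -19.4 kcal/mol reaction energy in electronic energy between the minima at the two ends of the path at PBE0-D3(BJ)/def2-SVP//B3LYP-D3(BJ)/def2-SVP in the gas phase.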